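Read off the drawing, `O=[S:2]1(=O)[CH2:9][CH:8]=[CH:4][C@@H:1]1c1ccccc1F` is a five-membered ring made of the sulfur S2 and four carbons. S2 carries two oxygens outside the ring and is bonded to C9 on one side and to C1 on the other. C9 is a plain methylene group. C1 is a stereocentre and bears the aryl group, a benzene ring with a fluorine next to the point of attachment. Between C9 and C1 lie C8 and C4, joined by the only double bond of the ring.

The products are sulfur dioxide, `O=[S:2]=O`, and an open-chain diene, `[CH2:9]=[CH:8]/[CH:4]=[CH:1]/c1ccccc1F`. To get there, C9-S2 breaks and C1-S2 breaks. In the carbon chain, C9-C8 rises to a double bond, C4-C1 rises to a double bond, and C8-C4 drops to a single bond. The aryl group ends up on the terminal carbon C1 of the diene, and C9 becomes the methylene end.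

A chemist who wants to use this step asks two plain things. How high is the barrier to releasing sulfur dioxide? And how does the number change with the level at which it is evaluated? The saddle point and the minima on either side were optimised once, and the other levels are single points on those structures. One convention applies throughout: the level is B3LYP-D3(BJ)/def2-SVP in the gas phase and the energies are given in electronic energy, unless something else is named; a barrier is counted from the reactant at its lowest located minimum.

For the barrier, keeping the structures of the saddle point and of the minima on both sides as B3LYP-D3(BJ)/def2-SVP gave them, the barrier in electronic energy above the reactant at its lowest located minimum in the gas phase is 15.5 kcal/mol at B3LYP-D3(BJ)/def2-SVP, 14.1 kcal/mol at B3LYP/def2-SVP and 29.0 kcal/mol at ωB97M-V/def2-TZVP.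

The balance of the whole step is a separate question. Here the calculation gives a 3.5 kcal/mol reaction energy in electronic energy between the separate, relaxed molecules of the two sides at B3LYP-D3(BJ)/def2-SVP in the gas phase. Next comes a -5.9 kcal/mol reaction energy in electronic energy between the separate, relaxed molecules of the two sides at B3LYP/def2-SVP//B3LYP-D3(BJ)/def2-SVP in the gas phase. Then there is a 13.5 kcal/mol reaction energy in electronic energy between the separate, relaxed molecules of the two sides at ωB97M-V/def2-TZVP//B3LYP-D3(BJ)/def2-SVP in the gas phase.

Now the shifts in the barrier against the level of the geometry. As for the dispersion term, at B3LYP-D3(BJ)/def2-SVP, in electronic energy, the D3(BJ) dispersion term raises the barrier, counted from the reactant at its lowest located minimum, by 1.3 kcal/mol. For the remaining level, going from B3LYP-D3(BJ)/def2-SVP to ωB97M-V/def2-TZVP//B3LYP-D3(BJ)/def2-SVP, in electronic energy in the gas phase, raises the barrier, counted from the reactant at its lowest located minimum, by 13.5 kcal/mol.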